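`C[N:9]([C:4](c1ccco1)=[O:1])[SiH:8](C)C`

Si8-O1 has to be made and Si8-N9 has to be broken, and the drawing puts both on one line: `C[N:9]([C:4](c1ccco1)=[O:1])[SiH:8](C)C>>C/[N:9]=[C:4](\c1ccco1)[O:1][SiH:8](C)C`. The step drawn here, read from left to right, is a 1,3-shift of a silyl group from nitrogen to oxygen.

The molecule on the left is a silylated amide. Its carbonyl carbon C4 holds O1 by a double bond and N9 by a single bond. C4 also carries a five-membered furan ring, attached through the ring carbon next to the ring oxygen. N9 has three partners: C4, a methyl group and Si8. Si8 bears two methyl groups and one hydrogen besides N9. O1 has C4 as its one partner on this side. The molecule on the right is a silyl imidate, an isomer of the amide, and neither side carries a formal charge. Here O1 stands between C4 and Si8, and N9 has two partners, C4 and its methyl group. Si8-O1 is the new bond on this side, and Si8-N9 is gone. In the same step, N9-C4 rises to a double bond and C4-O1 drops to a single bond. As drawn, the methyl group on N9 and the furan ring on C4 stand on the same side of that new double bond.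

The geometries come from B3LYP-D3(BJ)/def2-SVP and stay the same at both levels; the energies are electronic, in the gas phase; reaction energies are differences between the reactant and the product, each at its lowest located minimum. From M06-2X/def2-TZVP to ωB97M-V/def2-TZVP this step's reaction energy goes from 1.5 kcal/mol to 2.8 kcal/mol, a shift of +1.3 kcal/mol. Within the class, over 198 counted steps, the shift has a median of +0.9 kcal/mol, eight of ten from +0.5 kcal/mol to +1.4 kcal/mol; among those counted, this step lies inside that span. Given a further step of the class, the estimate of the reaction energy at ωB97M-V/def2-TZVP is the value at M06-2X/def2-TZVP plus 0.9 kcal/mol; the margin is 0.5 kcal/mol (how far the span above reaches from its median); the margin tells how well the one level can stand in for the other in this class, not how accurate either is. Worked on this step, 1.5 kcal/mol plus 0.9 kcal/mol makes 2.4 kcal/mol, against 2.8 kcal/mol at ωB97M-V/def2-TZVP; 0.4 kcal/mol apart, inside the margin.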